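`CC(C)[C@@H:2](C)[CH2:3][O:1][CH:9]=[O:7]>>CC(C)[C:2](C)=[CH2:3].[O:1]=[CH:9][OH:7]`

`C[C@@H:2](c1ccc([N+](=O)[O-])cc1)[CH2:3][O:1][CH:9]=[O:7]>>C[C:2](c1ccc([N+](=O)[O-])cc1)=[CH2:3].[O:1]=[CH:9][OH:7]`

Read from left to right, both reactions drawn here are of one class: each is an ester pyrolysis (syn elimination of an acid from a carboxylic or carbonic ester).

One group differs between the two structures, the substituent on C2: an isopropyl group in the isopropyl member, a 4-nitrophenyl group in the 4-nitrophenyl member. The rest of the drawing is shared. Each reactant is a formate ester. Trace the chain: formyl carbon C9, ester oxygen O1, methylene carbon C3, then C2, which carries H2, a methyl group and the varied group. C9 also bears the carbonyl oxygen O7. In the 4-nitrophenyl member, C2 is bonded to one carbon of a benzene ring, and the nitro group sits on the ring carbon opposite that one.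

The bond changes are the same for both. H2-O7 forms, H2-C2 breaks and C3-O1 breaks. C2-C3 rises to a double bond, O1-C9 rises to a double bond, and C9-O7 drops to a single bond. H2, O7, C9, O1, C3 and C2 make up the ring of six atoms at the transition state.

Worth noting where the varied group sits: directly on a reacting atom, the carbon that gives up H2 and ends as an alkene carbon. Both members give formic acid, with the former H2 on O7. The other product is an alkene with C3 as its methylene end and C2 carrying the methyl group and the varied group.

The numbers compared are electronic energies in the gas phase; the energies at both levels rest on the geometries optimised at B3LYP-D3(BJ)/def2-SVP; the two barriers have the same kind of zero: the reactant at its lowest located minimum; gaps of 1.0 kcal/mol or less are left uncalled.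

The isopropyl member's barrier stands at 49.1 kcal/mol and the 4-nitrophenyl member's at 45.9 kcal/mol at B3LYP-D3(BJ)/def2-SVP; the gap is 3.2 kcal/mol, and the lower barrier is the 4-nitrophenyl member's.

At ωB97M-V/def2-TZVP one finds a barrier of 53.3 kcal/mol for the isopropyl member and of 51.0 kcal/mol for the 4-nitrophenyl member: the two lie 2.3 kcal/mol apart, and the 4-nitrophenyl member has the lower barrier.

The barriers move by +4.2 kcal/mol for the isopropyl member and by +5.1 kcal/mol for the 4-nitrophenyl member between B3LYP-D3(BJ)/def2-SVP and ωB97M-V/def2-TZVP; the 4-nitrophenyl member's barrier less the isopropyl member's makes a gap of -3.2 kcal/mol before the change and of -2.3 kcal/mol after, a move of 0.9 kcal/mol.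

Over 202 counted pairs, made of 216 reactions of this class, a barrier's move has a median size of 5.0 kcal/mol, a gap's move one of 0.6 kcal/mol, and eight of ten gaps move by no more than 1.2 kcal/mol; 144 of the pairs have a gap that is called at B3LYP-D3(BJ)/def2-SVP: at ωB97M-V/def2-TZVP the order is kept in 130 of these, turned round in none and too close to call in 14; the class's count takes in this pair too.

Where a further pair of the class comes in, what the gap is at B3LYP-D3(BJ)/def2-SVP serves as the estimate at ωB97M-V/def2-TZVP, and eight of ten stay within 1.2 kcal/mol of that; against a gap's 0.6 kcal/mol, a barrier's own median move is 5.0 kcal/mol: twice as much or more; these numbers leave aside how near either level comes to the truth.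

For this pair the gap's move is 0.9 kcal/mol: within the 1.2 kcal/mol that covers eight cases of ten; and the order stands: the lower barrier is the 4-nitrophenyl member's at B3LYP-D3(BJ)/def2-SVP and at ωB97M-V/def2-TZVP.

How often such an estimate holds was counted on some computed cases of the class; for further cases it may hold less often.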